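B: How high is the barrier to putting the allyl group on oxygen in this substrate?

A: Start from the drawing: `c1([c:6]([O-:2])c(cc(-c2ccc(F)cc2)[nH]1)-c1ccc(OC)cc1)=O.[Br:5][CH2:4]C=C>>COc1ccc(cc1)-c1[c:6](c(=O)[nH]c(-c2ccc(F)cc2)c1)[O:2][CH2:4]C=C.[Br-:5]`.

A: As drawn, the step is a substitution of halide by an aryloxide.

B: Name the partners and the bonds that change.

A: The substrate is `c1(=O)[c:6]([O-:2])c(cc([nH]1)-c1ccc(F)cc1)-c1ccc(cc1)OC` and the allyl bromide is `C=C[CH2:4][Br:5]`. O2-C4 forms and C4-Br5 breaks. Those are the two bond changes as drawn.

B: What stands on the reacting atoms?

A: O2 is drawn as an anion on C6, a ring carbon. One neighbour of C6 is the carbonyl carbon, and the other neighbour bears the methoxyphenyl group. C4 is a methylene carbon with Br5 on it and the vinyl group beside it. On the product side, Br5 stands alone as the anion.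

B: Two questions are open, then: how long are the two bonds at the saddle point, and which partner hands over electrons? What are the reference lengths?

A: The computation returns C4-Br5 of length 1.98 Å at the path's start, and on the other side an O2-C4 distance of 1.44 Å at the product end of the path.

B: And at the transition state, how long are those two bonds?

A: The computed structure has O2-C4 measuring 2.04 Å and C4-Br5 at 2.52 Å at the saddle.

B: How far has each bond changed there?

A: Here, GFN2-xTB supplied both the charges and the Wiberg bond orders. Computed, we find O2-C4 with a bond order of 0.28 at the transition state, and C4-Br5 with a bond order of 0.44.

B: C6-O2 is drawn single on both sides. What does its computed bond order say?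

A: The same structure has C6-O2 with a bond order of 1.38.

B: Which partner gives electrons?

A: The substrate has given up charge at the transition state, and the allyl bromide has taken up charge at the saddle point.

B: Back to my opening question: how high is it?

A: For energies, barriers start from the complex of both partners, as gas-phase electronic energy, if nothing else is said. Energies and geometries come from OrbMol v2, a neural network potential. For this step, the computation returns a 14.7 kcal/mol barrier. The path began from a single starting conformer. The potential aims to copy ωB97M-V/def2-TZVPD.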